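The ring in which the bonds change, six reacting atoms at the exo saddle point, belongs to the reaction `Br[c:9]1o[cH:5][cH:6][cH:3]1.C[N:2]=[O:4]>>C[N:2]1[C@:9]2(Br)O[C@@H:5]([CH:6]=[CH:3]2)[O:4]1`. The step drawn here, read from left to right, is a hetero-Diels-Alder reaction of a diene with a heterodienophile. The diene is a furan, `Br[c:9]1[cH:3][cH:6][cH:5]o1`, whose ring oxygen joins C9 and C5; C9 carries bromine, C5 carries hydrogen, and its double bonds are C9-C3 and C6-C5. The heterodienophile is nitrosomethane, `C[N:2]=[O:4]`, with a methyl group on N2 and a double bond between N2 and O4. C9-N2 forms at the brominated carbon, and C5-O4 forms at the opposite end of the diene. C9-C3 drops to a single bond, C6-C5 drops to a single bond, N2-O4 drops to a single bond, and C3-C6 rises to a double bond. The product, `C[N:2]1[O:4][C@@H:5]2[CH:6]=[CH:3][C@@:9]1(Br)O2`, has a new six-membered ring closed through N2 and O4, with the furan oxygen bridging C9 and C5; C9 now bears bromine and N2, and C5 bears hydrogen and O4. In this class two molecules meet at the saddle point; level, geometries and harmonic frequencies: B3LYP-D3(BJ)/def2-SVP, gas phase; both barriers count from the separated molecules. Zero-point energy is what a molecule's vibrations keep at absolute zero; a barrier takes in its change from starting point to saddle point. This step's barrier goes from 17.0 kcal/mol in electronic energy to 18.5 kcal/mol with zero-point energy: by +1.5 kcal/mol. Four in five of 630 counted steps of the class show a correction from +1.4 kcal/mol to +2.5 kcal/mol, median +2.0 kcal/mol; this step's correction lies inside that range. On a further step of the class add 2.0 kcal/mol to the electronic barrier and keep a margin of 0.6 kcal/mol: that held in at least four of five counted steps. Checked on this step itself: 19.0 kcal/mol from the rule, 18.5 kcal/mol from the calculation, a distance of 0.5 kcal/mol, inside the margin.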